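`CC(=O)c1ccc([C:1](=O)[O:8]/[CH:7]=[CH:4]\[C:9](C)=[O:2])cc1>>CC(=O)c1ccc([C:1](=O)[O:2]/[C:9](C)=[CH:4]\[CH:7]=[O:8])cc1`

`CC(C)[C:1](=O)[O:8]/[CH:7]=[CH:4]\[C:9](C)=[O:2]>>CC(C)[C:1](=O)[O:2]/[C:9](C)=[CH:4]\[CH:7]=[O:8]`

The two reactions shown share their class: either one, taken from left to right as drawn, is a 1,5-shift of an acyl group between the two oxygens of an enol ester of a 1,3-dicarbonyl compound.

The 4-acetylphenyl member and the isopropyl member share one reacting skeleton: the acyl carbon C1 with its carbonyl oxygen, and the chain O8, C7, C4, C9, O2, in which C9 bears a methyl group. The left-hand side of each reaction is an enol ester. There, C1 is bonded to O8, O8 to the alkene carbon C7, and C7 by a double bond to C4; C4 is bonded to C9, the carbonyl carbon of a methyl ketone with O2 as its oxygen. The right-hand side is an isomeric enol ester. There, C1 is bonded to O2, O2 to the alkene carbon C9, and C9 by a double bond to C4; C4 is bonded to C7, an aldehyde carbon with O8 as its oxygen. The right-hand side has the new bond O2-C1, and O8-C1 is gone. C9-C4 and C7-O8 are double on the right-hand side and single on the left-hand side; O2-C9 and C4-C7 are double on the left-hand side and single on the right-hand side. The one changed group is a 4-acetylphenyl group in the 4-acetylphenyl member and an isopropyl group in the isopropyl member. On both sides it is attached directly to C1, an atom whose bonds change.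

The same structures, optimised at B3LYP-D3(BJ)/def2-SVP, are used for both kinds of energy, and the harmonic frequencies come from that level; a difference of 1.0 kcal/mol or less is too close to call; above that, the lower reaction energy is the more negative or less positive one; either member's reaction energy is a difference between the reactant and the product, each at its lowest located minimum: right-hand side less left-hand side; the reaction energies compared come from the single level B3LYP-D3(BJ)/def2-SVP, for the gas phase; the conditions behind a free energy are an ideal gas at 1 atm for each molecule, and 298.15 K. In electronic energy, 3.5 kcal/mol is computed as the reaction energy of the 4-acetylphenyl member, 1.7 kcal/mol as that of the isopropyl member: the isopropyl member is lower in reaction energy by 1.8 kcal/mol. The 4-acetylphenyl member's reaction energy in free energy amounts to 3.5 kcal/mol, the isopropyl member's to 2.1 kcal/mol; the difference comes to 1.4 kcal/mol, and the lower value belongs to the isopropyl member. The difference, the isopropyl member's reaction energy less the 4-acetylphenyl member's, is itself a reaction energy: that of a formal exchange, the isopropyl member's reaction run forwards and the 4-acetylphenyl member's run backwards. As the kind of energy changes, the 4-acetylphenyl member's reaction energy shifts by 0.0 kcal/mol, the isopropyl member's by +0.4 kcal/mol; the difference between the two changes by 0.4 kcal/mol, from -1.8 kcal/mol to -1.4 kcal/mol. Within the class (294 counted pairs from 224 reactions), 0.4 kcal/mol is the median size of a difference's change, 0.4 kcal/mol that of a reaction energy's shift; in eight pairs out of ten the change is 0.8 kcal/mol or less; of 76 pairs with a lower member in electronic energy, that member is still the lower in free energy in 54, the other one in none, and the call is too close in 22; this pair was itself counted. In the case of one more pair from this class, the difference in electronic energy is kept as the estimate in free energy, with 0.8 kcal/mol either way covering eight cases out of ten; of the 76 ranked pairs the ranking survives in 54; in this class one reaction energy alone shifts no more than a difference changes: 0.4 kcal/mol against 0.4 kcal/mol in the median; the 0.8 kcal/mol reflects how the differences scatter, not how accurate the harmonic treatment is. Held against that rule, this pair's difference changes by 0.4 kcal/mol, within the rule's 0.8 kcal/mol; and the isopropyl member keeps the lower reaction energy from electronic energy to free energy.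

How often such an estimate holds was counted on some computed cases of the class; for further cases it may hold less often.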